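I begin with the two drawn molecules. One partner is `Fc1c(F)c(F)c([C:9]#[N+:7][S-:2])c(F)c1F`. C9 carries a pentafluorophenyl ring and is triple-bonded to N7. N7 bears the formal positive charge and links C9 to S2. S2 is the terminal atom and bears the formal negative charge. The other partner is `C[C:6]#[C:5]CO`. Its triple bond joins C5 and C6. C6 carries a methyl group. C5 carries a hydroxymethyl group. That is the whole of the substitution at the reacting atoms.

Now I pair the ends. The first molecule offers C9 and S2, and the alkyne offers C5 and C6. Two pairings exist, and I write both down.

Path 1 is `Fc1c(F)c(F)c([C:9]#[N+:7][S-:2])c(F)c1F.C[C:6]#[C:5]CO>>C[c:6]1[c:9](-c2c(F)c(F)c(F)c(F)c2F)[n:7][s:2][c:5]1CO`. Here C9-C6 forms and S2-C5 forms. The methyl-bearing carbon ends up bonded to the carbon with the pentafluorophenyl ring, and the hydroxymethyl-bearing carbon ends up bonded to sulfur.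

Path 2 is `Fc1c(F)c(F)c([C:9]#[N+:7][S-:2])c(F)c1F.C[C:6]#[C:5]CO>>C[c:6]1[s:2][n:7][c:9](-c2c(F)c(F)c(F)c(F)c2F)[c:5]1CO`. Here C9-C5 forms and S2-C6 forms. The two substituents have swapped places on the new ring.

Each product is a five-membered ring with sulfur and nitrogen as neighbours. The paths share their starting molecules and differ only in the pairing. That leaves me four questions. How far apart are the reacting atoms at each transition state? Which new bond has come further on each path? How high is each barrier? Which charges differ between the two saddle points?

Before I touch bond progress, I fix the convention: charges are IAO charges and bond orders are Wiberg bond orders in the IAO basis, at B3LYP-D3(BJ)/def2-SVP.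

I take path 1 now. Its saddle point has lengths of 2.40 Å for C9-C6 and 2.68 Å for S2-C5 at the transition state of path 1. Which of these two bonds has come further? S2-C5 and C9-C6 are about equally far along at the transition state of path 1.

Now path 2. The optimised structure has lengths of 2.30 Å for C9-C5 and 2.73 Å for S2-C6 at the transition state of path 2. The same question applies here. C9-C5 and S2-C6 are about equally far along at the transition state of path 2.

Where do the two saddle points sit along their paths? The transition state is early in both paths.

The heights come next, and both paths share one zero. Unless something else is named, an energy here is an electronic energy at ωB97M-V/def2-TZVP on geometries from B3LYP-D3(BJ)/def2-SVP in the gas phase, and a barrier is counted from the separated molecules. In the calculation, going from path 1 to path 2 lowers the barrier in electronic energy above the separated molecules at ωB97M-V/def2-TZVP//B3LYP-D3(BJ)/def2-SVP in the gas phase by 1.4 kcal/mol, from 10.6 kcal/mol to 9.2 kcal/mol. That gives the verdict on the two routes: path 2 is favoured over path 1, of the paths computed.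

A second pair of barriers stands beside these: the barrier in electronic energy above the separated molecules at B3LYP-D3(BJ)/def2-SVP in the gas phase on path 2, 5.0 kcal/mol, is lower than that on path 1, 6.3 kcal/mol.

I also look at the end points, the two ring products. The reaction energy in electronic energy between the separate, relaxed molecules of the two sides at ωB97M-V/def2-TZVP//B3LYP-D3(BJ)/def2-SVP in the gas phase on path 1, -88.2 kcal/mol, is higher than that on path 2, -89.9 kcal/mol.

Now I go back to the two saddle points and compare atoms, one at a time. C9 carries the pentafluorophenyl ring on both paths. Does its charge differ between them? The charge on C9 at the transition state of path 1, 0.09 e, and that at the transition state of path 2, 0.11 e, are about the same.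

The alkyne carbons are next. One saddle point has C6 with a charge of -0.07 e at the transition state of path 1 and C5 with a charge of -0.09 e. The other has C5 with a charge of -0.14 e at the transition state of path 2 and C6 with a charge of -0.01 e.

That leaves S2, the atom drawn with the formal negative charge. The charge on S2 at the transition state of path 1, 0.09 e, is more positive than that at the transition state of path 2, 0.04 e.

Does the charge on S2 at the transition state go along with the barrier here?

In this pair the lower barrier in electronic energy above the separated molecules at ωB97M-V/def2-TZVP//B3LYP-D3(BJ)/def2-SVP in the gas phase goes with the less positive charge on S2 at the transition state.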